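Study notes on the bromoquinone step. Start with the drawing: `[CH:6]#[N+:9][O-:4].O=C1C=CC(=O)[CH:8]=[C:7]1Br>>O=C1C=CC(=O)[C@H:8]2[CH:6]=[N:9][O:4][C@@:7]12Br`. On the small partner, C6 carries one hydrogen and a triple bond to N9, and N9 carries O4, with a formal plus on N9 and a formal minus on O4. The other partner is a six-membered ring with two carbonyl groups. C7 carries the bromine and sits next to one carbonyl carbon. C8 carries a hydrogen and sits next to the other carbonyl carbon. C6-C8 and O4-C7 are the two bonds that form, C6-N9 drops to a double bond, and C8-C7 drops to a single bond. The reacting atoms make a ring of five atoms at the transition state. The step drawn here, read from left to right, is a 1,3-dipolar cycloaddition of a nitrile oxide to an alkene.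

Now what one would expect from the structures alone. The forecaster reasoned that the carbonyl groups and the bromine would leave this double bond poor in electrons and highly reactive. It reasoned that the parent nitrile oxide would bring nothing to get in the way. It thought that the lost conjugation of the quinone would have to be paid for at the transition state. The barrier should then stay below that of a cycloaddition onto an ordinary alkene. For the overall change, the forecaster argued that two pi bonds would be traded for two new single bonds. It judged that trade very favorable and expected the dipole to shed its high-energy character. It expected the fused ring to cost something, but the net change should still run downhill.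

For the energies, unless something else is named, barriers are counted from the separated molecules and given in electronic energy, in the gas phase, at ωB97M-V/def2-TZVP//B3LYP-D3(BJ)/def2-SVP. The calculation gives a barrier that comes to 11.8 kcal/mol in electronic energy above the separated molecules at ωB97M-V/def2-TZVP//B3LYP-D3(BJ)/def2-SVP in the gas phase. The blind forecast of 10.0 kcal/mol for the barrier in electronic energy above the separated molecules at ωB97M-V/def2-TZVP//B3LYP-D3(BJ)/def2-SVP in the gas phase lies 1.8 kcal/mol under the calculated value and counts as a hit.

The minimum at the reactant end of the path is a second place to count from, and there the same saddle point has a barrier that comes to 17.1 kcal/mol in electronic energy above the complex of the two partners at ωB97M-V/def2-TZVP//B3LYP-D3(BJ)/def2-SVP in the gas phase. Next, the distance between the two zeros, taken on the geometry's own footing. Counted from the complex of the two partners the barrier in electronic energy at B3LYP-D3(BJ)/def2-SVP in the gas phase is 6.8 kcal/mol higher than counted from the separated molecules. The depth of the complex is no sharp number here: in a double-zeta basis close partners borrow each other's basis functions, and that lowers both the complex and the transition state by a few kcal/mol against the separated molecules.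

Now the same structures under other methods. Level after level on the same structures (the saddle point and the minima on both sides, from B3LYP-D3(BJ)/def2-SVP), the barrier in electronic energy above the separated molecules in the gas phase reads 7.2 kcal/mol at B3LYP-D3(BJ)/def2-SVP, 12.6 kcal/mol at B3LYP/6-31G(d), 9.7 kcal/mol at B3LYP-D3(BJ)/def2-TZVP, 8.8 kcal/mol at PBE0-D3(BJ)/def2-TZVP and 11.8 kcal/mol at ωB97M-V/def2-TZVP. Set against the geometry's own level, each change can be read as a shift. For the small basis without the dispersion term, in electronic energy in the gas phase, the change from B3LYP-D3(BJ)/def2-SVP to B3LYP/6-31G(d)//B3LYP-D3(BJ)/def2-SVP raises the barrier, counted from the separated molecules, by 5.4 kcal/mol. For the triple-zeta basis with the same functional, in electronic energy in the gas phase, the change from B3LYP-D3(BJ)/def2-SVP to B3LYP-D3(BJ)/def2-TZVP//B3LYP-D3(BJ)/def2-SVP raises the barrier, counted from the separated molecules, by 2.5 kcal/mol. For the other functional, in electronic energy in the gas phase, the change from B3LYP-D3(BJ)/def2-SVP to PBE0-D3(BJ)/def2-TZVP//B3LYP-D3(BJ)/def2-SVP raises the barrier, counted from the separated molecules, by 1.6 kcal/mol.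

On to where the step leads. The geometry's own level has a reaction energy of -27.4 kcal/mol in electronic energy between the minima at the two ends of the path at B3LYP-D3(BJ)/def2-SVP in the gas phase. The path ends with a reaction energy of -36.6 kcal/mol in electronic energy between the minima at the two ends of the path at ωB97M-V/def2-TZVP//B3LYP-D3(BJ)/def2-SVP in the gas phase. The two sides show a reaction energy of -41.9 kcal/mol in electronic energy between the separate, relaxed molecules of the two sides at ωB97M-V/def2-TZVP//B3LYP-D3(BJ)/def2-SVP in the gas phase. The blind forecast of -42.0 kcal/mol for the reaction energy in electronic energy between the separate, relaxed molecules of the two sides at ωB97M-V/def2-TZVP//B3LYP-D3(BJ)/def2-SVP in the gas phase lies 0.1 kcal/mol under the calculated value and counts as a hit.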